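Begin at the reactant end of the path, before any bond has started to change. The reaction as drawn: `Clc1ccc([C@@:4]23[CH:6]=[CH:8][C@@H:3]([CH:7]=[CH:2]2)[CH2:11][CH2:10]3)cc1>>Clc1ccc(-[c:4]2[cH:6][cH:8][cH:3][cH:7][cH:2]2)cc1.[CH2:11]=[CH2:10]`. The step drawn here, read from left to right, is a retro-Diels-Alder loss of an alkene from a bicyclooctadiene to an arene.

Notes on the reactant. C4 and C3 are the two bridgeheads, and three two-carbon bridges join them. One bridge runs through C6 and C8, with a double bond drawn between them. Another runs through C2 and C7, again drawn with a double bond: C2 sits on C4 and C7 on C3, just as C6 sits on C4 and C8 on C3. The third bridge is saturated: the methylene pair C10 and C11, with C10 on C4 and C11 on C3.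

The two bridgeheads differ as drawn. C4 carries a chlorophenyl group and no hydrogen. C3 carries one hydrogen and no other substituent. The chlorine stands para on the benzene ring, on the carbon opposite the one bonded to C4, and it is bonded to no atom of the bicycle. C6, C8, C2 and C7 each carry one hydrogen, while C10 and C11 each carry two. So the C4 end of the saturated bridge meets an aryl-bearing carbon, and the C3 end meets a carbon with a hydrogen.

Now the bonds. Two bonds break, C4-C10 and C3-C11, and nothing new forms between atoms that were apart. C11-C10 rises to a double bond, and that pair leaves as ethene. In the remaining ring, C4-C6, C4-C2, C8-C3 and C3-C7 are drawn single in the reactant and gain double-bond character. C6-C8 and C7-C2 are drawn double in the reactant, and in the product all six ring bonds are arene bonds. The product ring is a six-membered carbon ring. The chlorophenyl group stays on C4 and the hydrogen stays on C3, which gives a chlorobiphenyl as the second product beside ethene.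

The question for the path: how far have C4-C10 and C3-C11 come at the saddle point?

Energies are electronic, at B3LYP-D3(BJ)/def2-SVP in the gas phase, counted from the minimum at the reactant end of the path; how far a bond has come means the share made of its change in Wiberg bond order between the path's two ends. 25.5 kcal/mol is the barrier, -12.6 kcal/mol the reaction energy. The saddle point has C4-C10 at 2.16 Å (bond order 0.44) and C3-C11 at 2.02 Å (bond order 0.52). The 43 steps of its class, computed alike, have a median of 50% for how far the two breaking bonds have come at the saddle point, and eight of ten lie between 49% and 50%; here it is 49% on the mean: this step lies at the lower edge of that span. These steps split at their median reaction energy, -10.3 kcal/mol: the more downhill half has its saddle points at a median of 49%, the other half at 50%: in this class the two halves do not part clearly; this step is of the more downhill half. From class to class: of the 87 classes computed alike, the third whose median reaction energies are the most downhill (-107.9 kcal/mol to -31.5 kcal/mol) has its classes' saddle points at a median of 27%, the middle third 39%, the third at the uphill end (-9.5 kcal/mol to +39.7 kcal/mol) 51%; this step's class, at -10.3 kcal/mol, is of the middle third; for related steps textbooks know this direction, the more downhill the earlier the saddle point, as the Hammond postulate. On the same geometries the more reliable ωB97M-V/def2-TZVP gives this step a barrier of 32.7 kcal/mol and a reaction energy of -6.6 kcal/mol. At ωB97M-V/def2-TZVP the median reaction energy for this step's class would be about -5 kcal/mol in place of -10.3 kcal/mol.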